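The structure is `[N:7]1([C:6](=O)[C@@H:5]2[C@H](c3c(Cl)c(Cl)c(cc3)Sc3ccccc3C(C)C)C2)[CH2:1][CH2:8][CH:9]([C:2](=O)O)[CH2:3][CH2:4]1`. Start at the isopropyl group on the first benzene ring, whose neighbouring ring carbon carries the sulfur of the aryl sulfide. That sulfur leads to a dichlorinated benzene ring, which carries the cyclopropane. The cyclopropane carbon C5 is bonded to the carbonyl carbon C6, and C6 is bonded to N7, forming an amide that joins the cyclopropane to the piperidine nitrogen. From N7 the ring runs N7-C1, C1-C8, C8-C9, C9-C3, C3-C4 and C4-N7, and these ring atoms are the moving part. The carboxylic acid carbon C2 is attached at C9, across the ring from N7. What happens here is a piperidine ring passing out of its chair. C2 on C9 is equatorial in the starting chair. A neural network potential named OrbMol v2 produced both geometries and energies.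

The forecaster, given only the drawing and the motion, began with the acylated nitrogen: N7 and the carbonyl at C6 form an amide, and that nitrogen was taken to be almost flat, which flattens the ring at that end. Part of the torsional strain on the way to a half-chair-like transition state was therefore judged to be already paid or reduced, and the barrier was placed somewhat below that of plain cyclohexane. Strain between the acyl group and the equatorial hydrogens on C1 and C4 was thought to change only slightly in the twisted forms. The acid on C9 was reckoned to pay little for moving from its comfortable position to a pseudo-equatorial or isoclinal one in a twist-boat. The cyclopropane, the dichloroarene and the aryl sulfide were treated as spectators, apart from faint dispersion contacts. A boat-like form offered the acid hydroxyl a way across the ring towards the amide, but the amide oxygen points outward from N7, so only modest stabilisation was expected and no inversion of the order. The twist-boat was therefore placed above the chair, by a little less than in cyclohexane.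

The potential mimics ωB97M-V in def2-TZVPD. Every bond of the drawing stays in place from start to end. The two minima are a chair and a boat-like form. The scale is gas-phase electronic energy, from the starting minimum. The path from the chair crosses a saddle point 9.4 kcal/mol above the start. One initial conformer lies behind the barrier. The guess for the barrier, 9.5 kcal/mol, turned out 0.1 kcal/mol too high. The end lies 6.9 kcal/mol above the start. For the end minus the start the guess stood at 4.2 kcal/mol, 2.7 kcal/mol too low. The boat-like form sits behind a return barrier of 2.5 kcal/mol. In the chair the total of the bond angles around N7 is about 355°, at the top 359°, in the boat-like form about 360°. The tilt about C6-N7, counted from flat, is about 5° at the top. This is the first leg of a ring inversion; the way on to the other chair was not computed.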